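What happens at the reacting atoms when these two molecules meet?

Begin with the groups on those atoms in `C/[N+:3]([CH2-:1])=[CH:5]/C.CCC[C:9]#[C:2]C>>CCC[C:9]1=[C:2](C)[C@H:5](C)[N:3](C)[CH2:1]1`. The step drawn here, read from left to right, is a 1,3-dipolar cycloaddition of an azomethine ylide to an alkyne.

The ylide has N3 at its centre, with a formal positive charge and a methyl group of its own. On one side of N3 stands C1, a methylene end with a formal negative charge. On the other side stands C5, joined to N3 by a double bond and carrying one hydrogen and a methyl group. In the alkyne, a triple bond joins C2, which bears a methyl group, to C9, which bears a propyl group. The two ends of the alkyne are therefore different.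

Two bonds form, C5-C2 and C1-C9, and they close a ring of N3, C1, C9, C2 and C5. In the product, C5-N3 drops to a single bond and C2-C9 drops to a double bond. Neither N3 nor C1 has a formal charge there, and C5 is a stereocentre with the configuration drawn.

The barriers told here are electronic energies, all at B3LYP-D3(BJ)/def2-SVP; barriers are heights above the separated molecules; nothing was optimised in a solvent model: the gas-phase geometries are kept, and the energy in such a model is computed on them as they are. For this step the calculation gives a barrier of 2.0 kcal/mol in the gas phase and of 4.7 kcal/mol in a conductor-like polarizable continuum model of acetonitrile, a shift of +2.7 kcal/mol with the change of medium. In the class as counted, 208 steps, a median shift of +2.6 kcal/mol is found, and a span of +1.9 kcal/mol to +3.3 kcal/mol for eight of ten; this step is not one of the counted; it lies within that span. As for a further step of this class, add 2.6 kcal/mol to the value in the gas phase, and the result estimates that step's barrier in the conductor-like model of acetonitrile, the margin being 0.7 kcal/mol (so far does the span reach from its median); the margin is as wide as the shift scatters in the class and says nothing of a model's accuracy. On the present step 2.0 kcal/mol plus 2.6 kcal/mol comes out at 4.6 kcal/mol; the barrier computed in the conductor-like model of acetonitrile is 4.7 kcal/mol, so that 0.1 kcal/mol lies between the two, inside the margin; had nothing been added, 2.7 kcal/mol would lie between the two.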